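`Cl[C:8]#[N+:5][N-:1]c1ccccc1.COC(OC)[C:4]#[CH:9]`

The two reactions differ in one group, the one on C4 of the alkyne: dimethoxymethyl in `[CH:9]#[C:4]C(OC)OC`, 4-pyridyl in `[CH:9]#[C:4]c1ccncc1`. In the dimethoxymethyl member C4 is bonded to a carbon that carries two methoxy groups, and in the 4-pyridyl member to a carbon of a six-membered ring holding one nitrogen. The partner is the same in both, `Cl[C:8]#[N+:5][N-:1]c1ccccc1`, in which C8 carries the chlorine and N1 the phenyl ring. The dimethoxymethyl reaction is drawn as `Cl[C:8]#[N+:5][N-:1]c1ccccc1.COC(OC)[C:4]#[CH:9]>>COC(OC)[c:4]1[c:8](Cl)[n:5][n:1](-c2ccccc2)[cH:9]1`, the 4-pyridyl reaction as `Cl[C:8]#[N+:5][N-:1]c1ccccc1.c1cc([C:4]#[CH:9])ccn1>>Cl[c:8]1[n:5][n:1](-c2ccccc2)[cH:9][c:4]1-c1ccncc1`. Two bonds form, C8-C4 and N1-C9, and the product ring holds five atoms: C4, C8, N5, N1 and C9. Both products keep the chlorine on C8, the phenyl ring on N1 and the varied group on C4. The varied group thus sits directly on an atom that gains a bond, and C4 is itself joined to C9, the atom that gains the other new bond.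

What does this exchange do to the barrier? Does the bond at C4 respond to it, the bond at C9, or both? What follows is electronic energy at ωB97M-V/def2-TZVP on geometries from B3LYP-D3(BJ)/def2-SVP in the gas phase wherever nothing else is named, with each barrier counted from the separated molecules. In the calculation, going from the dimethoxymethyl member to the 4-pyridyl member raises the barrier in electronic energy above the separated molecules at ωB97M-V/def2-TZVP//B3LYP-D3(BJ)/def2-SVP in the gas phase by 1.2 kcal/mol, from 3.6 kcal/mol to 4.8 kcal/mol.

The reacting atoms at each transition state form a ring of five atoms. By bond order is meant the Wiberg bond order in the IAO basis, by charge the IAO charge, at B3LYP-D3(BJ)/def2-SVP. The change sits on C4, and the next bond to ask about is C8-C4. The optimised dimethoxymethyl structure has 2.37 Å for C8-C4 and 2.53 Å for N1-C9 at the transition state of the dimethoxymethyl member, and the optimised 4-pyridyl structure has 2.38 Å for C8-C4 and 2.40 Å for N1-C9 at the transition state of the 4-pyridyl member. Set side by side, the two members are about the same in the C8-C4 distance, the charge on C8, the charge on N1, the charge on C4 and the charge on C9, all at the transition state. The other new bond is N1-C9, at the alkyne carbon that bears hydrogen. Here N1-C9 at the transition state of the dimethoxymethyl member, 2.53 Å, is longer than that bond at the transition state of the 4-pyridyl member, 2.40 Å.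

How evenly do the two new bonds progress in each member? At the transition state of the dimethoxymethyl member, C8-C4 and N1-C9 are about equally far along, and C8-C4 and N1-C9 are about equally far along at the transition state of the 4-pyridyl member. On the path from the reactants to the product, the transition state is early in both members.

Where does the step end? The reaction energy in electronic energy between the separate, relaxed molecules of the two sides at ωB97M-V/def2-TZVP//B3LYP-D3(BJ)/def2-SVP in the gas phase for the 4-pyridyl member, -116.7 kcal/mol, is higher than that for the dimethoxymethyl member, -119.0 kcal/mol. For the second pair of barriers, the barrier in electronic energy above the separated molecules at B3LYP-D3(BJ)/def2-SVP in the gas phase for the dimethoxymethyl member, -0.6 kcal/mol, is lower than that for the 4-pyridyl member, 1.2 kcal/mol.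

And the N1-C9 distance at the transition state, how does it go with the barrier?

In this pair the lower barrier in electronic energy above the separated molecules at ωB97M-V/def2-TZVP//B3LYP-D3(BJ)/def2-SVP in the gas phase goes with the longer N1-C9 distance at the transition state.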